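I start with what is drawn. Two azides, `N#Cc1ccc([N:7]=[N+:4]=[N-:6])cc1` and `CC(C)(C)[N:7]=[N+:4]=[N-:6]`, each meet the same alkene, `[CH2:1]=[CH:8]COC`. The azide chain runs N7, N4, N6, and the group sits on N7. The alkene has a terminal carbon, C1, and an inner carbon, C8, which carries the methoxymethyl group. N7-C1 forms and N6-C8 forms. C1-C8 drops to a single bond, and so does N7-N4. The reacting atoms form a ring of five atoms.

One thing changes: the group on N7. In one member it is 4-cyanophenyl, in the other tert-butyl. So the change sits directly on an atom that gains a bond.

The forecaster reasoned that the cyano group would pull density out of the azide and lower its accepting orbital. The aryl azide should then be the better electrophilic partner for a plain alkene. The forecaster thought the tert-butyl group would give no such help. The forecaster expected that group to lengthen the forming N7-C1 bond and add to the barrier. The forecaster expected the 4-cyanophenyl azide to have the lower barrier. It guessed a size for the gap too.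

On the energies, unless something else is named, an energy here is an electronic energy at ωB97M-V/def2-TZVP on geometries from B3LYP-D3(BJ)/def2-SVP in the gas phase, and a barrier is counted from the separated molecules. On the direction of the gap, the blind forecast that the 4-cyanophenyl member would have the lower barrier holds: the barrier in electronic energy above the separated molecules at ωB97M-V/def2-TZVP//B3LYP-D3(BJ)/def2-SVP in the gas phase for the 4-cyanophenyl member, 17.3 kcal/mol, is lower than that for the tert-butyl member, 19.8 kcal/mol. As for its size, the blind forecast of 2.5 kcal/mol for the gap by which the 4-cyanophenyl member would lie below the other, both barriers taken in electronic energy above the separated molecules at ωB97M-V/def2-TZVP//B3LYP-D3(BJ)/def2-SVP in the gas phase, came out exactly right, which counts as a hit. In the calculation, the barrier in electronic energy above the separated molecules at ωB97M-V/def2-TZVP//B3LYP-D3(BJ)/def2-SVP in the gas phase of the 4-cyanophenyl member lies 2.5 kcal/mol below that of the tert-butyl member.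

Now the transition states, one bond at a time. By bond order is meant the Wiberg bond order in the IAO basis, by charge the IAO charge, at B3LYP-D3(BJ)/def2-SVP. The group sits on N7. The bond to ask about is N7-C1, then N6-C8. The two members are about the same in the share of its change in bond order that N7-C1 has made, the share of its change in bond order that N6-C8 has made and the charge on C1, all at the transition state. I stay with the tert-butyl member and set its two forming bonds side by side: N6-C8 and N7-C1 are about equally far along at the transition state of the tert-butyl member. Next, the place on the path. The transition state is early in both members.

Where does each step end? The reaction energy in electronic energy between the separate, relaxed molecules of the two sides at ωB97M-V/def2-TZVP//B3LYP-D3(BJ)/def2-SVP in the gas phase for the tert-butyl member, -30.0 kcal/mol, is higher than that for the 4-cyanophenyl member, -33.6 kcal/mol. I also want the barriers from the method that built the geometries. Here the barrier in electronic energy above the separated molecules at B3LYP-D3(BJ)/def2-SVP in the gas phase for the tert-butyl member, 14.3 kcal/mol, is higher than that for the 4-cyanophenyl member, 11.2 kcal/mol.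

Charges come next, and I begin on the atom that bears the group. The charge on N7 at the transition state of the tert-butyl member, -0.21 e, is more negative than that at the transition state of the 4-cyanophenyl member, -0.17 e. I cross to the alkene and look at its inner carbon. There I find C8 with a charge of -0.14 e at the transition state of the 4-cyanophenyl member, and beside it C8 with a charge of -0.16 e at the transition state of the tert-butyl member. Then the terminal nitrogen of the azide, the partner of that carbon in the new ring. The charge on N6 at the transition state of the 4-cyanophenyl member, -0.14 e, is more positive than that at the transition state of the tert-butyl member, -0.18 e.

Does the charge on N6 at the transition state go along with the barrier?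

In this pair the lower barrier in electronic energy above the separated molecules at ωB97M-V/def2-TZVP//B3LYP-D3(BJ)/def2-SVP in the gas phase goes with the less negative charge on N6 at the transition state.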